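`CC(=O)c1cc[c:6]([O:3]/[C:8](C(F)(F)F)=[N:1]/C)cc1>>CC(=O)c1cc[c:6]([N:1](C)[C:8](C(F)(F)F)=[O:3])cc1`

`C/[N:1]=[C:8](\C(F)(F)F)[O:3][c:6]1ccc([N+](=O)[O-])cc1>>C[N:1]([C:8](C(F)(F)F)=[O:3])[c:6]1ccc([N+](=O)[O-])cc1`

The two reactions drawn here belong to one class: read from left to right, each is a Chapman rearrangement.

What stays the same in both: C8 carries a trifluoromethyl group, has a single bond to O3 and a double bond to N1, and N1 carries a methyl group. O3 links this unit to C6 of a six-membered benzene ring, so each reactant is an aryl imidate. The bond changes are shared too. C6-N1 forms and C6-O3 breaks. O3-C8 rises to a double bond and C8-N1 drops to a single bond. One molecule in, one molecule out: the aryl ring ends up on nitrogen instead of oxygen.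

The one thing changed is the group on that ring. The acetyl member has an acetyl group, attached through its carbonyl carbon; the nitro member has a nitro group, attached through its nitrogen. In each, the group sits para to C6, on the ring carbon straight across from it, three ring bonds away. So it stands on no atom that gains or loses a bond and next to none: it is further off.

The products are tertiary amides. N1 bears the methyl group, the aryl ring and C8, and C8 is now a carbonyl carbon with O3 as its oxygen, its trifluoromethyl group still in place. The acetyl member's product keeps the acetyl group on the ring, the nitro member's the nitro group.

One set of geometries, from the gas phase, serves both media; all barriers here are electronic energies from one level, B3LYP-D3(BJ)/def2-SVP; at 1.0 kcal/mol or less a gap counts as too close to call; both members' barriers are counted from the reactant at its lowest located minimum.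

The acetyl member comes to a barrier of 41.8 kcal/mol in the gas phase, the nitro member to one of 40.5 kcal/mol, a gap of 1.3 kcal/mol with the nitro member as the lower.

In a conductor-like polarizable continuum model of acetonitrile the barrier is 38.9 kcal/mol for the acetyl member and 36.5 kcal/mol for the nitro member: the nitro member has the lower one, by 2.4 kcal/mol.

The change from the gas phase to the conductor-like model of acetonitrile moves the acetyl member's barrier by -2.9 kcal/mol and the nitro member's by -4.0 kcal/mol: the gap (the nitro member's barrier less the acetyl member's) goes from -1.3 kcal/mol to -2.4 kcal/mol and so moves by 1.1 kcal/mol.

Across 178 counted pairs of 132 reactions in this class, the sizes of the moves have these medians: 2.1 kcal/mol for a barrier, 0.7 kcal/mol for a gap; for eight of ten gaps the move is 1.6 kcal/mol or less; where the gap is called in the gas phase, in 99 pairs, the order holds in the conductor-like model of acetonitrile in 77, turns in none and is too close to call in 22; the count holds this pair too.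

When a further pair of the class is taken up, the estimate of the gap in the conductor-like model of acetonitrile is the gap in the gas phase, to within 1.6 kcal/mol in eight cases of ten; against a gap's 0.7 kcal/mol, a barrier's own median move is 2.1 kcal/mol: twice as much or more; these numbers leave aside how near the continuum model comes to the truth.

The gap of this pair moves by 1.1 kcal/mol, which lies within the 1.6 kcal/mol of eight in ten; the nitro member has the lower barrier in the gas phase and in the conductor-like model of acetonitrile alike: the order holds.

How often such an estimate holds was counted on some computed cases of the class; for further cases it may hold less often.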